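`C[C:7](O)=[O:5].C/[CH:6]=[CH:1]/O`

Which bonds have to be made between C7, O5, C1 and C6, and which double bonds have to become single bonds, in `C[C:7](O)=[O:5].C/[CH:6]=[CH:1]/O>>C[C@@:7]1(O)[O:5][C@H:1](O)[C@H:6]1C`?

In this step, as in every member of its class, a carbon-carbon bond forms, a carbon-oxygen bond forms, a carbon-carbon double bond becomes a single bond and a carbon-oxygen double bond becomes a single bond; the members are steps that start from two molecules, all from a public data set and recomputed here. In the steps of one class the same bonds change and the same ones share an atom; the members have at most 10 non-hydrogen atoms.

One molecule is acetic acid, `C[C:7](=[O:5])O`: C7 is its carbonyl carbon, and it bears a methyl group and a hydroxyl group besides its double bond to O5. The other is an enol, `C/[CH:6]=[CH:1]/O`, drawn trans about its double bond between C1 and C6: C1 bears a hydroxyl group and a hydrogen, C6 a methyl group and a hydrogen. Two bonds form, and each joins one molecule to the other: C7-C6 links the carbonyl carbon to the alkene carbon with the methyl group, and O5-C1 links the carbonyl oxygen to the alkene carbon with the hydroxyl group. C1-C6 drops to a single bond, and C7-O5 drops to a single bond. At the saddle point the reacting atoms form a ring of four atoms. The product is an oxetane, a four-membered ring of O5, C1, C6 and C7, in which C7 bears methyl and hydroxyl, C1 hydroxyl and hydrogen, and C6 methyl and hydrogen; all three carbons are stereocentres as drawn.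

B3LYP-D3(BJ)/def2-SVP, gas phase, for energies, geometries and harmonic frequencies alike; in this class two molecules meet at the saddle point, and both barriers count from the separated molecules. Zero-point energy is what a molecule's vibrations keep at absolute zero; a barrier takes in its change from starting point to saddle point. A correction of +1.1 kcal/mol leads from this step's barrier of 48.7 kcal/mol in electronic energy to 49.8 kcal/mol with zero-point energy. 181 steps of the class are counted: their median correction is +1.0 kcal/mol, and four of five run from +0.1 kcal/mol to +2.0 kcal/mol; this step's correction lies inside that range. To estimate a further step of this class, add 1.0 kcal/mol to its electronic barrier and expect to be within 1.0 kcal/mol, as for at least four in five counted steps. The rule's answer for this step is 49.7 kcal/mol, the calculated barrier 49.8 kcal/mol; they part by 0.1 kcal/mol: inside the margin.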